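`CC(C)(C)[C:8](=[O:4])[N-:5][N+:2]#[C:9]c1ccccc1`

A tert-butyl group sits on the carbonyl carbon C8, and a phenyl ring sits on C9, at the other end of the reacting atoms: `CC(C)(C)[C:8](=[O:4])[N-:5][N+:2]#[C:9]c1ccccc1>>CC(C)(C)[c:8]1[o:4][c:9](-c2ccccc2)[n:2][n:5]1`.

The step drawn here, read from left to right, is a ring closure of an N-acyl nitrile imine to a 1,3,4-oxadiazole.

The reactant is a single open-chain molecule, and all five reacting atoms lie in one connected run: O4, C8, N5, N2, C9. Starting from the oxygen end, O4 is joined to C8 by a double bond, and C8 also carries the tert-butyl group. A single bond links C8 to N5, which bears a formal negative charge and no hydrogen. N5 is joined by a single bond to N2, which bears a formal positive charge. N2 is joined to C9 by a triple bond, and C9 carries the phenyl ring directly. O4 and C9 are therefore the two ends of the run.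

One bond forms in this step, and none breaks. C9-O4 forms and joins the two ends of the run, so a five-membered ring closes. Three drawn bonds change their order as well. C8-O4 drops to a single bond. N5-C8 rises to a double bond. C9-N2 is a triple bond in the reactant and a double bond in the product. The nitrogen-nitrogen bond is drawn single on both sides, and the tert-butyl and phenyl groups stay on their carbons. The product is a neutral ring in which O4 bridges C8 and C9, and the formal charges on N5 and N2 are gone.

Counted from the reactant at its lowest located minimum; in this class one molecule passes through the saddle point; all at B3LYP-D3(BJ)/def2-SVP in the gas phase, the geometries and harmonic frequencies too.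

Vibrations keep half a quantum each even at absolute zero: the zero-point energy; its change on the way to the saddle point goes into the barrier.

A correction of -0.4 kcal/mol leads from 6.4 kcal/mol in electronic energy to 6.0 kcal/mol with zero-point energy.

97 reactions counted for the class: a median correction of -0.4 kcal/mol, four in five between -0.5 kcal/mol and -0.3 kcal/mol.

Among these reactions a correction of -0.4 kcal/mol brought the electronic barrier to the one with zero-point energy, within a margin of 0.1 kcal/mol, in at least four cases in five.

Here: 6.0 kcal/mol with the median correction, 6.0 kcal/mol by the calculation: 0.0 kcal/mol apart, inside the margin.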